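Let us put the two molecules on the board and begin with what any meeting between them has to share. On the left we draw `c1ccc([C:4]#[N+:9][S-:6])cc1`: a phenyl ring on C4, C4 bonded to N9, N9 bonded to S6, with a formal plus on N9 and a formal minus on S6. Beside it stands the alkene `Fc1ccccc1[CH:5]=[CH2:3]`: C5 carries a phenyl ring with a fluorine ortho to the alkene, and C3 is the methylene end. Whichever way these two meet, C4, N9, S6 and the two alkene carbons close a five-membered ring. Two new bonds form on each route. The alkene bond drops to a single bond, and C4-N9, drawn triple at the start, is drawn double in each product.

The fork is the question of which alkene carbon meets which end of the other molecule. The substituted carbon at carbon path is `c1ccc([C:4]#[N+:9][S-:6])cc1.Fc1ccccc1[CH:5]=[CH2:3]>>Fc1ccccc1[C@@H:5]1[C:4](c2ccccc2)=[N:9][S:6][CH2:3]1`. Here C4-C5 forms and S6-C3 forms, and the product is `Fc1ccccc1[C@H]1CSN=C1c1ccccc1`. The substituted carbon at sulfur path is `c1ccc([C:4]#[N+:9][S-:6])cc1.Fc1ccccc1[CH:5]=[CH2:3]>>Fc1ccccc1[C@@H:5]1[S:6][N:9]=[C:4](c2ccccc2)[CH2:3]1`. Here C4-C3 forms and S6-C5 forms, and the product is `Fc1ccccc1[C@H]1CC(c2ccccc2)=NS1`.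

That leaves us several things to ask. How far have the new bonds come at each transition state? How high does each transition state stand? How evenly do the two new bonds share the change, and where does the charge sit?

For the bond changes and the charges, we adopt one convention: charges are IAO charges and bond orders are Wiberg bond orders in the IAO basis, at B3LYP-D3(BJ)/def2-SVP. Take the route that joins C4 to C5: on average the two forming bonds stand at 33% of their change in bond order at the transition state of the substituted carbon at carbon path. Now the route that joins S6 to C5: on average the two forming bonds stand at 25% of their change in bond order at the transition state of the substituted carbon at sulfur path. Where do these two saddle points stand on the way to their products? The transition state is early in both paths.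

Now the heights. Unless something else is named, an energy here is an electronic energy at ωB97M-V/def2-TZVP on geometries from B3LYP-D3(BJ)/def2-SVP in the gas phase and a barrier is counted from the separated molecules. In the calculation, going from the substituted carbon at carbon path to the substituted carbon at sulfur path raises the barrier in electronic energy above the separated molecules at ωB97M-V/def2-TZVP//B3LYP-D3(BJ)/def2-SVP in the gas phase by 2.5 kcal/mol, from 5.1 kcal/mol to 7.6 kcal/mol. On these barriers, the substituted carbon at carbon path is favoured over the substituted carbon at sulfur path, of the paths computed.

What sets the two transition states apart? Let us go one question at a time, and begin with the balance between the new bonds. The synchronicity at the transition state of the substituted carbon at sulfur path, 0.83, is smaller than that at the transition state of the substituted carbon at carbon path, 0.91.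

And the charges at the two ends of the other molecule? The charge on C4 at the transition state of the substituted carbon at carbon path, 0.12 e, and that at the transition state of the substituted carbon at sulfur path, 0.10 e, are about the same, and the charge on S6 at the transition state of the substituted carbon at sulfur path, 0.03 e, is more negative than that at the transition state of the substituted carbon at carbon path, 0.06 e. Over on the alkene, the route joining C4 to C5 has C5 with a charge of -0.17 e at the transition state of the substituted carbon at carbon path and C3 with a charge of -0.27 e. The route joining S6 to C5 has C5 with a charge of -0.12 e at the transition state of the substituted carbon at sulfur path and C3 with a charge of -0.31 e.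

What about the two ring products themselves? The reaction energy in electronic energy between the separate, relaxed molecules of the two sides at ωB97M-V/def2-TZVP//B3LYP-D3(BJ)/def2-SVP in the gas phase on the substituted carbon at carbon path, -51.7 kcal/mol, and that on the substituted carbon at sulfur path, -51.0 kcal/mol, are about the same.

We end with one more look at the two heights, this time from the level of the geometries: the barrier in electronic energy above the separated molecules at B3LYP-D3(BJ)/def2-SVP in the gas phase on the substituted carbon at carbon path, 1.6 kcal/mol, and that on the substituted carbon at sulfur path, 2.4 kcal/mol, are about the same.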